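`C1COC(/[N:3]=[CH:8]/[CH:1]=[CH:9]\[O:5][SiH3:6])O1`

The bonds to be made and broken, N3-Si6 and O5-Si6, belong to the reaction `C1COC(/[N:3]=[CH:8]/[CH:1]=[CH:9]\[O:5][SiH3:6])O1>>C1COC([N:3]([SiH3:6])/[CH:8]=[CH:1]\[CH:9]=[O:5])O1`. The step drawn here, read from left to right, is a 1,5-shift of a silyl group from oxygen to nitrogen. The reactant is an open chain of five atoms, N3, C8, C1, C9 and O5, attached to a ring of five atoms, two oxygens and three carbons. N3 is bonded to the ring carbon that stands between the two ring oxygens, and it has a double bond to C8. C8, C1 and C9 each bear one hydrogen, and C1 has a double bond to C9. O5 stands on C9 and carries Si6, which bears three hydrogens. Between these structures, N3-Si6 forms and O5-Si6 breaks. In the chain, N3-C8 drops to a single bond, C8-C1 rises to a double bond, C1-C9 drops to a single bond, and C9-O5 rises to a double bond. In the product, N3 bears Si6, C8 and the ring carbon, and O5, bonded to C9 alone, is the oxygen of an aldehyde group. In this class one molecule passes through the saddle point; its barriers here are measured from the reactant at its lowest located minimum, at B3LYP-D3(BJ)/def2-SVP, gas phase, on that level's own geometries and harmonic frequencies. The energy that vibrations keep at absolute zero, the zero-point energy, differs between starting point and saddle point: that difference is added to the electronic barrier. -0.3 kcal/mol: that is the correction of this step, whose barrier is 18.7 kcal/mol in electronic energy and 18.4 kcal/mol with zero-point energy. Among 65 steps of this class the correction runs from +0.3 kcal/mol to +0.8 kcal/mol in four cases of five, with +0.5 kcal/mol as its median; the step told here lies under that range. On a further step of the class add 0.5 kcal/mol to the electronic barrier and keep a margin of 0.3 kcal/mol: that held in at least four of five counted steps. Here: 19.2 kcal/mol by the sum, 18.4 kcal/mol by the calculation: 0.8 kcal/mol apart, outside the margin.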